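Look at what sits on and next to the reacting atoms in `CN1[CH2:8][CH:4]=[CH:1][CH2:3]1>>Cn1[cH:8][cH:4][cH:1][cH:3]1.[H][H]`: a methyl group on the ring nitrogen, and that nitrogen bonded to C8 on one side and to C3 on the other. The step drawn here, read from left to right, is a loss of dihydrogen from a five-membered ring (a 1,4-elimination across the ring).

What is the molecule on the left? It is a ring of five atoms; reading around it, you meet the nitrogen, C8, C4, C1 and C3. The one double bond in the ring, as drawn, joins C4 and C1. C8 and C3 are methylene carbons with two hydrogens each, and each of them stands between the nitrogen and one end of that double bond. C4 and C1 carry one hydrogen apiece, and the ring has no other substituent.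

Which hydrogens are lost? You can name them after their carbons: H8 sits on C8 and H3 sits on C3, one from each methylene carbon. H8-C8 breaks, C3-H3 breaks, and H8-H3 forms, which gives dihydrogen, `[H][H]`. Two bonds break and one forms.

What becomes of the ring? All five atoms stay in it, and the nitrogen keeps its three bonds as drawn: to the methyl carbon, to C8 and to C3. In `Cn1[cH:8][cH:4][cH:1][cH:3]1`, the pyrrole ring on the right, C8-C4 rises to a double bond, C1-C3 rises to a double bond, and C4-C1 drops to a single bond, while C8 and C3 now bear one hydrogen each.

The geometries come from B3LYP-D3(BJ)/def2-SVP; the barriers, electronic energies in the gas phase, count from the reactant at its lowest located minimum. From B3LYP/def2-SVP to B3LYP-D3(BJ)/def2-SVP this step's barrier goes from 46.8 kcal/mol to 45.2 kcal/mol: by -1.6 kcal/mol. Over 149 steps of the class, computed alike, that change has a median of -1.5 kcal/mol; its middle eight tenths run from -2.1 kcal/mol to -0.9 kcal/mol: this step lies inside that span. A next step of this class computed alike: its barrier at B3LYP/def2-SVP plus the class's median, give or take 0.6 kcal/mol, is what to expect at B3LYP-D3(BJ)/def2-SVP: it held in eight of ten or more of these steps. This step's own sum, 45.3 kcal/mol, misses its barrier at B3LYP-D3(BJ)/def2-SVP by 0.1 kcal/mol: within the allowance.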